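In `C[C:8](C#N)=[N+:3]=[N-:9].C/[N:4]=[CH:5]/CC(F)(F)F>>C[C@@:8]1(C#N)[N:3]=[N:9][N:4](C)[C@@H:5]1CC(F)(F)F`, two bonds have to be made, C8-C5 and N9-N4. The step drawn here, read from left to right, is a 1,3-dipolar cycloaddition of a diazo compound to an imine. Nothing has to be broken outright: C8-N3 drops to a single bond and C5-N4 drops to a single bond, and each of these pairs of atoms stays joined. The diazo compound is `C[C:8](C#N)=[N+:3]=[N-:9]`. Its carbon, C8, carries a methyl group and a cyano group and is double-bonded to N3. N3 bears the formal positive charge and is double-bonded in turn to the end nitrogen, N9, which bears the formal negative charge. The imine is `C/[N:4]=[CH:5]/CC(F)(F)F`. Its carbon, C5, carries one hydrogen and a methylene group that ends in a trifluoromethyl group. Its nitrogen, N4, carries a methyl group, and the double bond of the imine joins N4 to C5. The carbon of the diazo compound meets the carbon of the imine, and the end nitrogen of the diazo compound meets the nitrogen of the imine. N3 gains no new partner. The product, `C[N:4]1[N:9]=[N:3][C@@:8](C)(C#N)[C@H:5]1CC(F)(F)F`, is a five-membered ring of C8, N3, N9, N4 and C5, with three nitrogens in a row, a double bond between N3 and N9, and no formal charges. C8 now bears its methyl and cyano groups, N3 and C5. C5 bears its hydrogen, its side chain, N4 and C8. N4 bears its methyl group, N9 and C5. C8 and C5 are both stereocentres, and the product is drawn as one stereoisomer. On geometries from B3LYP-D3(BJ)/def2-SVP throughout: electronic energies in the gas phase, with barriers from the separated molecules. This step's barrier reads 28.2 kcal/mol at B3LYP/def2-SVP and 18.9 kcal/mol at B3LYP-D3(BJ)/def2-SVP, a move by -9.3 kcal/mol. Among the 46 steps of its class computed alike the median move is -8.5 kcal/mol; between -10.2 kcal/mol and -6.5 kcal/mol lie eight of ten: this step lies inside that span. In eight of ten or more of these steps the class's median, added to the barrier at B3LYP/def2-SVP, gave the barrier at B3LYP-D3(BJ)/def2-SVP to within 2.0 kcal/mol: on a next step of the class computed alike allow for that much. This step's own sum, 19.7 kcal/mol, misses its barrier at B3LYP-D3(BJ)/def2-SVP by 0.8 kcal/mol: within the allowance; taken as it is, the barrier at B3LYP/def2-SVP misses that at B3LYP-D3(BJ)/def2-SVP by 9.3 kcal/mol; this step is one of the 46 steps counted.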